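`CN(C)C(=O)[C@:6]1(C)[CH2:9][O:3][C:7]1=O`

Which bonds have to be made and broken among C6, C7, C9 and O3 in `CN(C)C(=O)[C@:6]1(C)[CH2:9][O:3][C:7]1=O>>CN(C)C(=O)[C:6](C)=[C:7]=O.[CH2:9]=[O:3]`, and what is each molecule on the two sides?

As drawn, from left to right, this step is a [2+2] cycloreversion of a beta-lactone to a ketene and a carbonyl compound.

C6-C9 and O3-C7 break, and both belong to the ring of the reactant `CN(C)C(=O)[C@:6]1(C)[CH2:9][O:3][C:7]1=O`. That ring has four atoms, with C7 joined to C6 and O3, and C9 joined to C6 and O3. C7 also carries a carbonyl oxygen outside the ring. C9 is a methylene carbon with two hydrogens. C6 is a stereocentre as drawn; beside its two ring neighbours it bears a methyl group and the dimethylamide group, attached through that group's carbonyl carbon. On the product side no new pair of atoms is joined. Instead, C6-C7 rises to a double bond, and C9-O3 rises to a double bond. One product, `C[C:6](=[C:7]=O)C(=O)N(C)C`, is the ketene: C7 stands between C6 and its oxygen with a double bond to each, C6 has three neighbours, and the molecule has no stereocentre. The other product, `[CH2:9]=[O:3]`, is formaldehyde, made up of C9 with its two hydrogens and O3.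

A reaction energy is the difference between the separate, relaxed molecules of the two sides; one set of geometries, optimised at B3LYP-D3(BJ)/def2-SVP, serves both levels; the energies are electronic, in the gas phase. At B3LYP/def2-SVP this step's reaction energy is 30.7 kcal/mol; at B3LYP-D3(BJ)/def2-SVP it is 35.5 kcal/mol; the shift is +4.8 kcal/mol. Within the class, over 167 counted steps, the shift has a median of +5.4 kcal/mol, eight of ten from +3.8 kcal/mol to +6.6 kcal/mol; this step is among those counted and lies inside that span. For a further step of this class, its reaction energy at B3LYP/def2-SVP plus 5.4 kcal/mol stands for the one at B3LYP-D3(BJ)/def2-SVP; the margin is 1.6 kcal/mol, that span's farthest reach from its median; the margin tells how well the one level can stand in for the other in this class, not how accurate either is. Worked on this step, 30.7 kcal/mol plus 5.4 kcal/mol makes 36.1 kcal/mol, where B3LYP-D3(BJ)/def2-SVP gives 35.5 kcal/mol, a gap of 0.6 kcal/mol, inside the margin.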